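Question: for the addition of `C=C=O` to `C=CN(C)O`, giving `C#COCCN(C)O`, describe how the bonds change along the computed path, where the transition state lies and how high the barrier is.

Answer. At the reactant end the two molecules are still intact. In the labelled form, `[CH2:3]=[C:4]=[O:1]` carries H3 on C3, which is doubly bonded to C4, and C4 is doubly bonded to O1. The partner `CN(O)[CH:2]=[CH2:6]` has a double bond between C2 and C6, and C2 carries the nitrogen with its methyl and hydroxy groups. The product `CN(O)[CH2:2][CH2:6][O:1][C:4]#[CH:3]` tells which bonds must change. C2-H3 forms and C6-O1 forms, while C3-H3 breaks. C3-C4 is drawn as a triple bond in the product, C4-O1 drops to a single bond, and C2-C6 drops to a single bond. The atoms O1, C4, C3, H3, C2 and C6 are linked in a closed chain, and the reacting atoms form a ring of six atoms at the transition state.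

Three questions are open. Does the hydrogen travel in the same stage in which the oxygen binds to C6? Where on the path does the transition state lie? How high is the climb?

Two conventions are needed for what comes next. For the energies, barriers are counted from the complex of the two partners; unless something else is named they are given in electronic energy, in the gas phase, at B3LYP-D3(BJ)/def2-SVP. For the bonds, the bond orders are of Wiberg's kind, in the IAO basis.

The place to look on the way up is H3, held between C3 and C2, and the gap between O1 and C6. According to the calculation, at 25% of the stretch of the path in which the bonds change the electronic energy at B3LYP-D3(BJ)/def2-SVP in the gas phase is 45.8 kcal/mol above the complex of the two partners, with C2-H3 at 1.69 Å (bond order 0.16), C6-O1 at 2.14 Å (0.13), C3-H3 at 1.17 Å (0.68).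

The next thing to settle is the top of the path. Here the transition state comes at 43% of the stretch of the path in which the bonds change, and judged by how far the bond changes have come, the transition state is central. How do the three bonds stand against one another there? For the hydrogen's new bond, C2-H3 is further along than C6-O1 at the transition state. For its old bond, at the transition state, C3-H3 is further along than C6-O1. As to the number of stages, the path has a single stage.

The midpoints of the individual changes can be given as well. On the hydrogen's side, C3-H3 is half changed at 34% of the stretch of the path in which the bonds change and C2-H3 is half changed at 38% of that stretch. On the oxygen's side, C6-O1 is half changed at 50% of that stretch.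

Now the height. The path's own top corresponds to a barrier of 57.0 kcal/mol in electronic energy above the complex of the two partners at B3LYP-D3(BJ)/def2-SVP in the gas phase. A single-point energy on the same geometries yields a barrier of 60.5 kcal/mol in electronic energy above the complex of the two partners at ωB97M-V/def2-TZVP//B3LYP-D3(BJ)/def2-SVP in the gas phase.

What remains is the product end, where the thing to look at is the distance from O1 to C6 and the position of H3 relative to C3. In the computed path, at 98% of the stretch of the path in which the bonds change the electronic energy at B3LYP-D3(BJ)/def2-SVP in the gas phase is 39.9 kcal/mol above the complex of the two partners, with C2-H3 at 1.11 Å (bond order 0.89), C6-O1 at 1.58 Å (0.80), C3-H3 at 2.09 Å (0.03).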